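Note to self, on this lactone step. The four-membered ring of `CC[C@@:3]1(c2cc(F)cc(F)c2)[CH2:4][C:7](=O)[O:8]1` is made of C3, C4, C7 and O8. C3 carries an ethyl group and a phenyl ring with two fluorine atoms, and its ring neighbours are the methylene C4 and the ring oxygen O8. C7 is the carbonyl carbon, bonded to C4 and O8.

The step as drawn: `CC[C@@:3]1(c2cc(F)cc(F)c2)[CH2:4][C:7](=O)[O:8]1>>CC[C:3](c1cc(F)cc(F)c1)=[O:8].O=[C:7]=[CH2:4]`.

The step drawn here, read from left to right, is a [2+2] cycloreversion of a beta-lactone to a ketene and a carbonyl compound.

Reading the two sides: C4-C3 breaks and O8-C7 breaks. C3-O8 rises to a double bond in the ketone `CC[C:3](=[O:8])c1cc(F)cc(F)c1`, and C4-C7 rises to a double bond in the ketene `C=C=O`. C3 keeps its ethyl group and its fluorinated ring, so both stay on the ketone.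

The saddle point and the minima on both sides were optimised at B3LYP-D3(BJ)/def2-SVP in the gas phase, and each other level here is a single point on those same geometries. How high is the barrier on those structures? What does each other level give for this saddle point, and what for the two sides of the step? And how far does each barrier stand from the one at the geometry's own level?

For everything below, energies are given in electronic energy at B3LYP-D3(BJ)/def2-SVP in the gas phase, unless something else is named, and a barrier is counted from the reactant at its lowest located minimum.

The step costs a 49.1 kcal/mol barrier in electronic energy above the reactant at its lowest located minimum at B3LYP-D3(BJ)/def2-SVP in the gas phase. Then come the single points, level by level. The first one gives a 49.6 kcal/mol barrier in electronic energy above the reactant at its lowest located minimum at B3LYP/def2-SVP//B3LYP-D3(BJ)/def2-SVP in the gas phase. Next in line stands a 55.4 kcal/mol barrier in electronic energy above the reactant at its lowest located minimum at PBE0-D3(BJ)/def2-SVP//B3LYP-D3(BJ)/def2-SVP in the gas phase. After that, the calculation has a 57.2 kcal/mol barrier in electronic energy above the reactant at its lowest located minimum at M06-2X/6-31G(d)//B3LYP-D3(BJ)/def2-SVP in the gas phase. The last barrier here is a 54.5 kcal/mol barrier in electronic energy above the reactant at its lowest located minimum at M06-2X/def2-TZVP//B3LYP-D3(BJ)/def2-SVP in the gas phase.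

Now the other end of the step: the ketone and the ketene as separate molecules, set against the lactone. For those two sides the calculation has a reaction energy of 26.3 kcal/mol in electronic energy between the separate, relaxed molecules of the two sides at B3LYP-D3(BJ)/def2-SVP in the gas phase. The next single point yields a reaction energy of 20.0 kcal/mol in electronic energy between the separate, relaxed molecules of the two sides at B3LYP/def2-SVP//B3LYP-D3(BJ)/def2-SVP in the gas phase, and the one after it a reaction energy of 34.4 kcal/mol in electronic energy between the separate, relaxed molecules of the two sides at PBE0-D3(BJ)/def2-SVP//B3LYP-D3(BJ)/def2-SVP in the gas phase. Then there are a reaction energy of 31.5 kcal/mol in electronic energy between the separate, relaxed molecules of the two sides at M06-2X/6-31G(d)//B3LYP-D3(BJ)/def2-SVP in the gas phase and a reaction energy of 25.8 kcal/mol in electronic energy between the separate, relaxed molecules of the two sides at M06-2X/def2-TZVP//B3LYP-D3(BJ)/def2-SVP in the gas phase.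

Back to the barrier, and to the shift of each level from the geometry's own one, in the same order as before. Starting with the single point that opened the barriers, set against B3LYP-D3(BJ)/def2-SVP, B3LYP/def2-SVP//B3LYP-D3(BJ)/def2-SVP moves the barrier, counted from the reactant at its lowest located minimum, by 0.5 kcal/mol, which counts as about the same, both in electronic energy in the gas phase. Next, set against B3LYP-D3(BJ)/def2-SVP, PBE0-D3(BJ)/def2-SVP//B3LYP-D3(BJ)/def2-SVP raises the barrier, counted from the reactant at its lowest located minimum, by 6.3 kcal/mol, both in electronic energy in the gas phase. Then, set against B3LYP-D3(BJ)/def2-SVP, M06-2X/6-31G(d)//B3LYP-D3(BJ)/def2-SVP raises the barrier, counted from the reactant at its lowest located minimum, by 8.2 kcal/mol, both in electronic energy in the gas phase. And for the remaining one, set against B3LYP-D3(BJ)/def2-SVP, M06-2X/def2-TZVP//B3LYP-D3(BJ)/def2-SVP raises the barrier, counted from the reactant at its lowest located minimum, by 5.4 kcal/mol, both in electronic energy in the gas phase.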